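When someone quotes the barrier for this step, which number do they mean?

Start with the drawing: `CC[C:9](=[O:5])/[CH:1]=[C:6](/C)[O:3][C:7](=O)c1ccccc1>>CC/[C:9]([O:5][C:7](=O)c1ccccc1)=[CH:1]/[C:6](C)=[O:3]`. On the left, C7 is the carbonyl carbon of the benzoyl group, and it sits on O3. O3 is bound to C6, which also bears a methyl group and is double-bonded to C1. C1 carries one hydrogen and is joined to C9, which bears an ethyl group and the carbonyl oxygen O5. On the right, O5-C7 forms and O3-C7 breaks. C9-C1 rises to a double bond, C6-O3 rises to a double bond, O5-C9 drops to a single bond, and C1-C6 drops to a single bond.

The step drawn here, read from left to right, is a 1,5-shift of an acyl group between the two oxygens of an enol ester of a 1,3-dicarbonyl compound.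

The forecaster reasoned that C7 could bridge O3 and O5 across the chain. It reasoned that both bonds to C7 would change in one concerted shift. It pictured C7 partly pyramidalized and shared between the two oxygens. It expected that arrangement to cost some energy. It guessed a barrier from that cost. For the reaction energy, the forecaster reasoned that reactant and product were near-twins. It expected the ethyl group on the enol carbon to place the product below the reactant.

Now for the numbers. What follows is electronic energy at ωB97M-V/def2-TZVP on geometries from B3LYP-D3(BJ)/def2-SVP in the gas phase wherever nothing else is named, with each barrier counted from the reactant at its lowest located minimum. The climb comes out as a 16.4 kcal/mol barrier in electronic energy above the reactant at its lowest located minimum at ωB97M-V/def2-TZVP//B3LYP-D3(BJ)/def2-SVP in the gas phase. Concerning the barrier, the blind forecast of 26.0 kcal/mol for the barrier in electronic energy above the reactant at its lowest located minimum at ωB97M-V/def2-TZVP//B3LYP-D3(BJ)/def2-SVP in the gas phase came out 9.6 kcal/mol too high.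

That figure is only the first of several. Starting from the bare electronic energy, the first correction gives a 15.7 kcal/mol barrier in electronic energy with zero-point energy above the reactant at its lowest located minimum at ωB97M-V/def2-TZVP//B3LYP-D3(BJ)/def2-SVP in the gas phase. Next comes a 15.3 kcal/mol barrier in enthalpy above the reactant at its lowest located minimum at ωB97M-V/def2-TZVP//B3LYP-D3(BJ)/def2-SVP in the gas phase. Going from electronic energy to enthalpy at B3LYP-D3(BJ)/def2-SVP in the gas phase lowers the barrier, counted from the reactant at its lowest located minimum, by 1.1 kcal/mol.

The next quantity is the one that rate theory works with: the gap between the transition state and the reactant once thermal motion is counted in. The harmonic treatment brings a 16.6 kcal/mol barrier in free energy (harmonic, 1 atm) above the reactant at its lowest located minimum at ωB97M-V/def2-TZVP//B3LYP-D3(BJ)/def2-SVP in the gas phase. Going from electronic energy to free energy (harmonic, 1 atm) at B3LYP-D3(BJ)/def2-SVP in the gas phase moves the barrier, counted from the reactant at its lowest located minimum, by 0.2 kcal/mol, which counts as about the same. Handling the low modes after Grimme gives a 16.3 kcal/mol barrier in free energy (low modes after Grimme, 1 atm) above the reactant at its lowest located minimum at ωB97M-V/def2-TZVP//B3LYP-D3(BJ)/def2-SVP in the gas phase. The standard state comes next, and the harmonic route ends at a 16.6 kcal/mol barrier in free energy (harmonic, 1 M) above the reactant at its lowest located minimum at ωB97M-V/def2-TZVP//B3LYP-D3(BJ)/def2-SVP in the gas phase. With the low modes handled after Grimme, the calculation has a 16.3 kcal/mol barrier in free energy (low modes after Grimme, 1 M) above the reactant at its lowest located minimum at ωB97M-V/def2-TZVP//B3LYP-D3(BJ)/def2-SVP in the gas phase.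

Where does the count begin? The figures so far start from the reactant at its lowest located minimum. The path has a starting point of its own, and from there the calculation has a 16.4 kcal/mol barrier in electronic energy above the minimum at the reactant end of the path at ωB97M-V/def2-TZVP//B3LYP-D3(BJ)/def2-SVP in the gas phase.

Last comes where the step leads. The path ends with a 0.4 kcal/mol reaction energy in electronic energy between the minima at the two ends of the path at ωB97M-V/def2-TZVP//B3LYP-D3(BJ)/def2-SVP in the gas phase. The two molecules show a 0.4 kcal/mol reaction energy in electronic energy between the separate, relaxed molecules of the two sides at ωB97M-V/def2-TZVP//B3LYP-D3(BJ)/def2-SVP in the gas phase. The geometry method gives a 0.5 kcal/mol reaction energy in electronic energy between the minima at the two ends of the path at B3LYP-D3(BJ)/def2-SVP in the gas phase. The blind forecast of -0.5 kcal/mol for the reaction energy in electronic energy between the separate, relaxed molecules of the two sides at ωB97M-V/def2-TZVP//B3LYP-D3(BJ)/def2-SVP in the gas phase came out 0.9 kcal/mol too low, which counts as a hit.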